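Two bonds have to be made in this step, written out as `CC[c:9]1o[cH:1][cH:7][cH:2]1.COC(OC)[CH:3]=[O:6]>>CC[C@:9]12O[C@H:1]([CH:7]=[CH:2]1)[O:6][C@H:3]2C(OC)OC`: C9-C3 and C1-O6. Nothing breaks outright. C9 and C1 are the two ring carbons bonded to the ring oxygen, and C9 carries the ethyl group. C3 is the aldehyde carbon bearing the dimethoxymethyl group, and O6 is its oxygen. Reading the product against the starting materials, C9-C2 and C7-C1 each drop to a single bond, C2-C7 rises to a double bond, and C3-O6 drops to a single bond. The product is a bridged bicycle: the ring oxygen stays on C9 and C1, and the old carbonyl pair C3 and O6 spans the same two atoms. The step drawn here, read from left to right, is a hetero-Diels-Alder reaction of a diene with a heterodienophile.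

The saddle point and the minima on both sides were optimised at B3LYP-D3(BJ)/def2-SVP. At the saddle point the reacting atoms form a ring of six atoms, and its shape is exo. Two other levels, B3LYP/def2-SVP and B3LYP/6-31G(d), are single points on those geometries. As a synthetic chemist I want to ask three things. How far does the barrier differ at each of those two levels? How high is it at each level? And where does the product stand against the two starting molecules?

Unless the sentence names something else, read every energy as electronic energy at B3LYP-D3(BJ)/def2-SVP in the gas phase and every barrier as measured from the separated molecules. The levels are taken basis set by basis set, starting with the one that the geometry's own level also uses. With B3LYP-D3(BJ)/def2-SVP as the reference, B3LYP/def2-SVP//B3LYP-D3(BJ)/def2-SVP gives a barrier, counted from the separated molecules, that is 8.6 kcal/mol higher, in electronic energy in the gas phase. The other basis set comes next. With B3LYP-D3(BJ)/def2-SVP as the reference, B3LYP/6-31G(d)//B3LYP-D3(BJ)/def2-SVP gives a barrier, counted from the separated molecules, that is 7.8 kcal/mol higher, in electronic energy in the gas phase (this shift includes the effect of dropping the dispersion correction).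

Now the barriers themselves, in the same order, beginning at the geometry's own level. The calculation gives a barrier of 19.3 kcal/mol at B3LYP-D3(BJ)/def2-SVP in the gas phase, in electronic energy, above the separated molecules. Next comes a barrier of 27.9 kcal/mol at B3LYP/def2-SVP//B3LYP-D3(BJ)/def2-SVP in the gas phase, in electronic energy, above the separated molecules. The last of the three is a barrier of 27.1 kcal/mol at B3LYP/6-31G(d)//B3LYP-D3(BJ)/def2-SVP in the gas phase, in electronic energy, above the separated molecules.

That leaves the bicycle itself, set against the furan-type ring and the aldehyde it came from. Its own entry for the geometry's level is a reaction energy of 0.7 kcal/mol at B3LYP-D3(BJ)/def2-SVP in the gas phase, in electronic energy, between the separate, relaxed molecules of the two sides. Then comes a reaction energy of 9.8 kcal/mol at B3LYP/def2-SVP//B3LYP-D3(BJ)/def2-SVP in the gas phase, in electronic energy, between the separate, relaxed molecules of the two sides. The list closes with a reaction energy of 8.9 kcal/mol at B3LYP/6-31G(d)//B3LYP-D3(BJ)/def2-SVP in the gas phase, in electronic energy, between the separate, relaxed molecules of the two sides. Outside that comparison, ωB97M-V/def2-TZVP gives this step a reaction energy of -2.3 kcal/mol on the same geometries. Whether the step is uphill or downhill therefore depends on the level. ωB97M-V/def2-TZVP also gives this step a barrier of 21.0 kcal/mol.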